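What does trading an acetyl group for a methoxymethyl group, out on the benzene ring, do to the barrier for shedding carbon dioxide? I write the acetyl reaction down: `CC(=O)c1cccc(-[c:7]2[n:1][s:6][c:2](=O)[o:4]2)c1>>CC(=O)c1cccc([C:7]#[N+:1][S-:6])c1.O=[C:2]=[O:4]`. The partner in the other member is `COCc1cccc(-c2nsc(=O)o2)c1`. The two differ in that one group and in nothing else.

I read the structures. The heterocycle has five ring atoms. Two bonds must break: C7-O4 and S6-C2. C2 leaves with O4 and its carbonyl oxygen as carbon dioxide. C7, N1 and S6 stay attached to the benzene ring.

Now the change itself. The varied group stands meta to the ring carbon that carries C7. It sits on no atom that gains or loses a bond, and on no neighbour of one. It sits further off.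

Two things are open. Does a group that remote reach the barrier at all? Does it reach the way the two bonds break? I settle the barrier now. Unless something else is named, an energy here is an electronic energy at ωB97M-V/def2-TZVP on geometries from B3LYP-D3(BJ)/def2-SVP in the gas phase, and a barrier is counted from the reactant at its lowest located minimum. I set the two members side by side. From the acetyl member to the methoxymethyl member the barrier in electronic energy above the reactant at its lowest located minimum at ωB97M-V/def2-TZVP//B3LYP-D3(BJ)/def2-SVP in the gas phase goes down by 1.1 kcal/mol, from 42.3 kcal/mol to 41.2 kcal/mol.

On to the transition states, one member at a time. By bond order is meant the Wiberg bond order in the IAO basis, at B3LYP-D3(BJ)/def2-SVP. C7 is the reacting atom bonded to the benzene ring, and C7-O4 is the bond I ask about. Then S6-C2, with neither atom bonded to C7. In the acetyl member, which of the two has come further? C7-O4 is further along than S6-C2 at the transition state of the acetyl member. I put the same question to the methoxymethyl member. At the transition state of the methoxymethyl member, C7-O4 is further along than S6-C2.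

Where on the path do these saddle points stand? The transition state is late in both members. How far has each bond come, and how evenly do the two change? The two members are about the same in the mean share of their change in bond order that the two breaking bonds have made, the share of its change in bond order that C7-O4 has made, the share of its change in bond order that S6-C2 has made and the synchronicity, all at the transition state.

I move to the end of the step, with carbon dioxide gone. The reaction energy in electronic energy between the separate, relaxed molecules of the two sides at ωB97M-V/def2-TZVP//B3LYP-D3(BJ)/def2-SVP in the gas phase for the acetyl member, 22.5 kcal/mol, and that for the methoxymethyl member, 21.9 kcal/mol, are about the same.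

One check remains. I go back to the barriers, this time from the method that made the geometries. The barrier in electronic energy above the reactant at its lowest located minimum at B3LYP-D3(BJ)/def2-SVP in the gas phase for the acetyl member, 34.7 kcal/mol, is higher than that for the methoxymethyl member, 33.6 kcal/mol.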